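Which bonds have to be made and broken in `CC[CH:4]=[N+:3]=[N-:9].NC(=O)[CH:7]=[CH2:1]>>CC[C@@H:4]1[N:3]=[N:9][C@H:7](C(N)=O)[CH2:1]1`, and how high is the barrier of this step?

The step drawn here, read from left to right, is a 1,3-dipolar cycloaddition of a diazo compound to an alkene.

Two bonds have to be made, C4-C1 and N9-C7, and no bond breaks outright. The diazo compound is diazopropane, `CC[CH:4]=[N+:3]=[N-:9]`: a chain of three atoms, C4, N3 and N9, drawn with a double bond between each pair of neighbours. N3 carries the formal positive charge and N9 the formal negative charge. C4, the carbon end of that chain, bears one hydrogen and an ethyl group. The alkene is acrylamide, `NC(=O)[CH:7]=[CH2:1]`. Its double bond joins C7 to C1. C7 bears one hydrogen and the primary amide group, attached through the carbonyl carbon, and C1 is a methylene end with two hydrogens.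

The two ends of the three-atom chain are the atoms that bond to the alkene: C4 bonds to the methylene end C1, and N9 bonds to C7, the carbon that bears the amide group. C4-N3 drops to a single bond, and C1-C7 drops to a single bond. N3-N9 is drawn as a double bond on both sides of the arrow. No bond of the ethyl group or the amide group changes, and every atom of the two reactants stays in the product. At the saddle point the reacting atoms form a ring of five atoms.

The product, `CC[C@@H:4]1[N:3]=[N:9][C@H:7](C(N)=O)[CH2:1]1`, holds a new five-membered ring with two neighbouring nitrogen atoms and carries no formal charges. C4 now bears the ethyl group and one hydrogen, C7 bears the amide group and one hydrogen, and each is drawn as a stereocentre.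

Barriers from the complex of the two partners, in electronic energy, in the gas phase, on geometries optimised at B3LYP-D3(BJ)/def2-SVP. Counted from the separated molecules this step's barrier at B3LYP-D3(BJ)/def2-SVP is 1.1 kcal/mol: the two first bind to a complex 8.0 kcal/mol below them, and it is from that complex that the climb to the saddle point starts; so the barriers here count from it. The depth of the complex is no sharp number here: in a double-zeta basis close partners borrow each other's basis functions, and that lowers both the complex and the transition state by a few kcal/mol against the separated molecules. 9.1 kcal/mol at B3LYP-D3(BJ)/def2-SVP, 11.3 kcal/mol at ωB97M-V/def2-TZVP: this step's barrier moves by +2.2 kcal/mol between the two. Its class, 674 steps computed alike, has a median of +2.0 kcal/mol for that change, with eight of ten from +1.0 kcal/mol to +3.0 kcal/mol: this step lies inside that span. Add the class's median to a barrier at B3LYP-D3(BJ)/def2-SVP: in eight of ten or more of these steps the sum lay within 1.0 kcal/mol of the barrier at ωB97M-V/def2-TZVP; on a next step of the class allow for as much. This step's own sum, 11.1 kcal/mol, misses its barrier at ωB97M-V/def2-TZVP by 0.2 kcal/mol: within the allowance; with nothing added the two barriers lie 2.2 kcal/mol apart; this step is itself among the 674 steps counted.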